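`[H]/N=[CH:8]/[O:3][C:5](N)=[C:2](C)C`

The bonds of this step change in a ring of four atoms at the saddle point, C2, C5, O3 and C8, and the reaction as drawn is `[H]/N=[CH:8]/[O:3][C:5](N)=[C:2](C)C>>[H]/N=[CH:8]/[C:2](C)(C)[C:5](N)=[O:3]`. In this step, as in every member of its class, a carbon-carbon bond forms, a carbon-oxygen bond breaks, a carbon-oxygen single bond becomes a double bond and a carbon-carbon double bond becomes a single bond; the members are steps that start from one molecule, all from a public data set and recomputed here. The sorting looks at the changing bonds and at which of them share an atom, at nothing beyond in the molecule; the members hold up to 10 non-hydrogen atoms.

The reactant is an open chain in which one oxygen atom, O3, links two carbons. On one side of O3 stands C8, an imine carbon that carries one hydrogen and a double bond to a nitrogen with a hydrogen of its own. On the other side stands C5, which carries an amino group and a double bond to C2. C2 bears two methyl groups and has no hydrogen. As drawn, C2 and C8 are three bonds apart along the chain, through C5 and O3.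

The C2-C8 bond forms and the C8-O3 bond breaks. The C5-O3 bond rises to a double bond, and the C5-C2 bond drops to a single bond. The product is an amide: C5 now bears O3 as a carbonyl oxygen beside its amino group. C2 now has four carbon neighbours: its two methyl groups, C5 and C8. C8 now bears C2 in place of O3, and it is the imine carbon of the product.

Both barriers count from the minimum at the reactant end of the path, at B3LYP-D3(BJ)/def2-SVP, with geometries and harmonic frequencies of that level, as an ideal gas at 298.15 K and 1 atm; in this class one molecule passes through the saddle point. From electronic to Gibbs free energy a barrier adds three changes: zero-point energy, thermal enthalpy, and entropy times minus the temperature. This step's barrier: 41.4 kcal/mol in electronic energy, 40.8 kcal/mol in free energy; the correction is -0.6 kcal/mol. 79 of this class's steps give a median correction of -1.8 kcal/mol; their middle four fifths span -3.5 kcal/mol to -0.3 kcal/mol; the step told here lies inside that range. A margin of 1.7 kcal/mol around the electronic barrier less 1.8 kcal/mol took in at least four in five of these steps: keep it for a further step. 41.4 kcal/mol less 1.8 kcal/mol leaves 39.6 kcal/mol; computed: 40.8 kcal/mol; the gap, 1.2 kcal/mol, lies inside the margin.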